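How high is the barrier of this step, and how far does the number differ from one level of theory to another?

Start with the ring of five reacting atoms at the saddle point, and find its members in the reaction as drawn: `N#Cc1cccc([N:9]=[N+:6]=[N-:2])c1.C[C:1](C(=O)C(F)(F)F)=[CH2:7]>>C[C@@:1]1(C(=O)C(F)(F)F)[N:2]=[N:6][N:9](c2cccc(C#N)c2)[CH2:7]1`. On the left, N9, N6 and N2 are the azide chain, with N9 carrying the benzene ring that bears the cyano group. C1 and C7 are the two carbons of the double bond. C1 carries a methyl group and a carbonyl group with a trifluoromethyl group on it, and C7 is a methylene end. Reading across to the right, two bonds form: N9-C7 and N2-C1. C7-C1 drops to a single bond, and N9-N6 drops to a single bond. The step drawn here, read from left to right, is a 1,3-dipolar cycloaddition of an azide to an alkene. At the saddle point the carbonyl group on C1 is s-trans.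

That saddle point and the minima on both sides were optimised at B3LYP-D3(BJ)/def2-SVP in the gas phase. Every other level in this answer is a single point on those geometries. Three questions are open. What barrier does the geometry's own level give? What does each single point give for the same saddle point? And how far does each of those numbers lie from the first one?

Unless something else is named, an energy here is an electronic energy at B3LYP-D3(BJ)/def2-SVP in the gas phase and a barrier is counted from the separated molecules. The geometry's own level starts us off with a barrier that comes to 10.4 kcal/mol in electronic energy above the separated molecules at B3LYP-D3(BJ)/def2-SVP in the gas phase. The first single point has a barrier that comes to 9.3 kcal/mol in electronic energy above the separated molecules at B3LYP-D3(BJ)/6-31G(d)//B3LYP-D3(BJ)/def2-SVP in the gas phase. The second single point has a barrier that comes to 15.3 kcal/mol in electronic energy above the separated molecules at B3LYP-D3(BJ)/def2-TZVP//B3LYP-D3(BJ)/def2-SVP in the gas phase. The third brings a barrier that comes to 15.9 kcal/mol in electronic energy above the separated molecules at ωB97X-D/6-311+G(d,p)//B3LYP-D3(BJ)/def2-SVP in the gas phase. The fourth brings a barrier that comes to 19.5 kcal/mol in electronic energy above the separated molecules at ωB97X-D/def2-TZVP//B3LYP-D3(BJ)/def2-SVP in the gas phase.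

Now the two ends of the path, the product against the separated reactants. The geometry's own level has a -24.3 kcal/mol reaction energy in electronic energy between the separate, relaxed molecules of the two sides at B3LYP-D3(BJ)/def2-SVP in the gas phase. For the first single point, the step shows a -25.3 kcal/mol reaction energy in electronic energy between the separate, relaxed molecules of the two sides at B3LYP-D3(BJ)/6-31G(d)//B3LYP-D3(BJ)/def2-SVP in the gas phase. The second single point brings a -16.7 kcal/mol reaction energy in electronic energy between the separate, relaxed molecules of the two sides at B3LYP-D3(BJ)/def2-TZVP//B3LYP-D3(BJ)/def2-SVP in the gas phase. The third has a -27.3 kcal/mol reaction energy in electronic energy between the separate, relaxed molecules of the two sides at ωB97X-D/6-311+G(d,p)//B3LYP-D3(BJ)/def2-SVP in the gas phase. The fourth has a -24.1 kcal/mol reaction energy in electronic energy between the separate, relaxed molecules of the two sides at ωB97X-D/def2-TZVP//B3LYP-D3(BJ)/def2-SVP in the gas phase.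

Now set each barrier beside the one from the geometry's own level, in the same order of levels. For the first single point, going from B3LYP-D3(BJ)/def2-SVP to B3LYP-D3(BJ)/6-31G(d)//B3LYP-D3(BJ)/def2-SVP, in electronic energy in the gas phase, lowers the barrier, counted from the separated molecules, by 1.1 kcal/mol. For the second, going from B3LYP-D3(BJ)/def2-SVP to B3LYP-D3(BJ)/def2-TZVP//B3LYP-D3(BJ)/def2-SVP, in electronic energy in the gas phase, raises the barrier, counted from the separated molecules, by 4.9 kcal/mol. For the third, going from B3LYP-D3(BJ)/def2-SVP to ωB97X-D/6-311+G(d,p)//B3LYP-D3(BJ)/def2-SVP, in electronic energy in the gas phase, raises the barrier, counted from the separated molecules, by 5.5 kcal/mol. For the fourth, going from B3LYP-D3(BJ)/def2-SVP to ωB97X-D/def2-TZVP//B3LYP-D3(BJ)/def2-SVP, in electronic energy in the gas phase, raises the barrier, counted from the separated molecules, by 9.1 kcal/mol.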